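The azide `N#CC[N:3]=[N+:8]=[N-:6]` carries a cyanomethyl group on N3, with a methylene carbon standing between N3 and the cyano group. N3 is the inner end of a chain of three nitrogens; N8 in the middle bears a formal positive charge, and the terminal N6 bears a formal negative charge and has no substituent. The alkyne `CC[C:1]#[C:5]C` has a methyl group on C5 and an ethyl group on C1, so the two ends of its triple bond differ by one methylene unit. These two molecules give the product `CC[c:1]1[n:6][n:8][n:3](CC#N)[c:5]1C`. The product is a triazole, a ring of five atoms, three of them nitrogen, and it is drawn with no formal charges. Going round it from C1, one meets N6, N8, N3 and C5. Reading the labels across the arrow, the substituted end of the azide is joined to the methyl-bearing carbon, and the unsubstituted end to the ethyl-bearing carbon. N3-C5 forms and N6-C1 forms, and these two new bonds close the ring. C5-C1, a triple bond in the alkyne, stands as a double bond in the ring as drawn. Every substituent stays where it was: the cyanomethyl group on N3, the methyl group on C5, the ethyl group on C1. In the product the cyanomethyl and methyl groups are therefore neighbours on the ring, while the ethyl group sits next to N6. None of the atoms of the cyano group is labelled, and that group is drawn alike on both sides of the arrow. Nothing is lost, since every heavy atom of the two molecules reappears in the product. How high is the barrier to this step?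

No structure was relaxed in a solvent: each number there rests on single points at the gas-phase geometries and is set against the gas phase; energies are electronic, at B3LYP-D3(BJ)/def2-SVP, the barrier counted from the complex of the two partners; 0.5 kcal/mol or less counts as about the same. For this step the calculation gives a barrier of 19.1 kcal/mol in the gas phase. Acetonitrile raises the barrier by 1.3 kcal/mol in the conductor-like model and raises it by 1.3 kcal/mol in SMD. Toluene raises the barrier by 0.7 kcal/mol in the conductor-like model and raises it by 0.2 kcal/mol in SMD: the second counts as about the same as in the gas phase. Acetonitrile leaves the barrier 0.6 kcal/mol above where toluene leaves it, both in the conductor-like model. Charges are IAO charges. The labelled atoms are N3, N8 and N6 of the azide and C1 and C5 of the alkyne, and the bonds that change at them are N3-C5 and N6-C1, which form, and N8-N6 and C5-C1, whose computed bond order goes down. The labelled atoms bear 0.27 e less charge, whatever its sign, at the transition state than at the reactant end of the path. Take 100 steps computed alike whose labelled atoms bear over 0.10 e less charge, signs aside, at the transition state: acetonitrile in the conductor-like model lowers the barrier in 31 of them, leaves it about the same in 36 and raises it in 33; this step is among the 33 with the higher barrier; in SMD acetonitrile raises this step's barrier.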